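What sits on the reacting atoms? The drawing answers that: `C[C:8](=[O:1])/[CH:7]=[CH:3]/Cl.CCO[CH:2]=[CH2:5]>>CCO[C@@H:2]1[O:1][C:8](C)=[CH:7][C@H:3](Cl)[CH2:5]1`. C2 carries the ethoxy group, and its partner C5 is a bare methylene end. C3 carries the chlorine, C7 carries one hydrogen, and C8 carries a methyl group and the oxygen O1. Two bonds must form: C3-C5 forms between the chlorine-bearing carbon and the methylene end, and O1-C2 forms between the oxygen and the ethoxy-bearing carbon. As drawn, C7-C8 rises to a double bond, C3-C7 drops to a single bond, C8-O1 drops to a single bond, and C5-C2 drops to a single bond. The product has a six-membered ring of O1, C8, C7, C3, C5 and C2.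

The step drawn here, read from left to right, is a hetero-Diels-Alder reaction of a heterodiene with an alkene.

How high is the barrier of this step? And what exactly is meant by that word, when one saddle point can be quoted as several numbers? A convention has to come before any value: what follows is electronic energy at ωB97M-V/def2-TZVP on geometries from B3LYP-D3(BJ)/def2-SVP in the gas phase, with each barrier counted from the separated molecules, wherever nothing else is named. On that footing, the calculation arrives at a barrier of 18.6 kcal/mol above the separated molecules, in electronic energy at ωB97M-V/def2-TZVP//B3LYP-D3(BJ)/def2-SVP in the gas phase.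

That number treats the nuclei as standing still. Zero-point energy is the vibrational energy that a molecule keeps even in its lowest vibrational state. Once this term enters, the step has a barrier of 20.2 kcal/mol above the separated molecules, in electronic energy with zero-point energy at ωB97M-V/def2-TZVP//B3LYP-D3(BJ)/def2-SVP in the gas phase. What of enthalpy? The saddle point then stands at a barrier of 19.5 kcal/mol above the separated molecules, in enthalpy at ωB97M-V/def2-TZVP//B3LYP-D3(BJ)/def2-SVP in the gas phase. Free energy is the next kind to test, and the harmonic treatment yields a barrier of 33.3 kcal/mol above the separated molecules, in free energy (harmonic, 1 atm) at ωB97M-V/def2-TZVP//B3LYP-D3(BJ)/def2-SVP in the gas phase. Does the standard state matter? Changing it gives a barrier of 31.4 kcal/mol above the separated molecules, in free energy (harmonic, 1 M) at ωB97M-V/def2-TZVP//B3LYP-D3(BJ)/def2-SVP in the gas phase. And the treatment of the low modes? With that change, the step has a barrier of 34.0 kcal/mol above the separated molecules, in free energy (low modes after Grimme, 1 atm) at ωB97M-V/def2-TZVP//B3LYP-D3(BJ)/def2-SVP in the gas phase. Changing the standard state as well brings us to a barrier of 32.1 kcal/mol above the separated molecules, in free energy (low modes after Grimme, 1 M) at ωB97M-V/def2-TZVP//B3LYP-D3(BJ)/def2-SVP in the gas phase.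

One variable remains to examine: the method applied to the same geometries. Keeping the structures of the saddle point and of the minima on both sides as B3LYP-D3(BJ)/def2-SVP gave them, the barrier in electronic energy above the separated molecules in the gas phase is 11.9 kcal/mol at B3LYP-D3(BJ)/def2-SVP, 15.8 kcal/mol at B3LYP-D3(BJ)/def2-TZVP, 14.8 kcal/mol at M06-2X/6-31G(d), 18.5 kcal/mol at M06-2X/def2-TZVP and 18.6 kcal/mol at ωB97M-V/def2-TZVP. How far does each one stand from the level that produced the geometries? For the same functional with the larger basis, set against B3LYP-D3(BJ)/def2-SVP, B3LYP-D3(BJ)/def2-TZVP//B3LYP-D3(BJ)/def2-SVP raises the barrier, counted from the separated molecules, by 3.9 kcal/mol; both barriers are in electronic energy in the gas phase. Next, set against B3LYP-D3(BJ)/def2-SVP, M06-2X/6-31G(d)//B3LYP-D3(BJ)/def2-SVP raises the barrier, counted from the separated molecules, by 2.9 kcal/mol; both barriers are in electronic energy in the gas phase. In the last comparison, set against B3LYP-D3(BJ)/def2-SVP, M06-2X/def2-TZVP//B3LYP-D3(BJ)/def2-SVP raises the barrier, counted from the separated molecules, by 6.6 kcal/mol; both barriers are in electronic energy in the gas phase.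

Where does the step lead?

The path has a reaction energy that comes to -26.6 kcal/mol between the minima at the two ends of the path, in electronic energy at B3LYP-D3(BJ)/def2-SVP in the gas phase. The step shows a reaction energy that comes to -29.2 kcal/mol between the minima at the two ends of the path, in electronic energy at ωB97M-V/def2-TZVP//B3LYP-D3(BJ)/def2-SVP in the gas phase.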